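The question: for the step `C[N:6]=[N+:2]=[N-:9].COC(=O)[C:3](NC(C)=O)=[CH2:8]>>COC(=O)[C@@:3]1(NC(C)=O)[N:9]=[N:2][N:6](C)[CH2:8]1`, how high is the barrier, how long are the two forming bonds at the transition state, and how far along is that transition state? The forecaster had the structures, the bonds that change, the level and the medium in front of it, and it had no number of the calculation.

The step drawn here, read from left to right, is a 1,3-dipolar cycloaddition of an azide to an alkene. Partner A is `C[N:6]=[N+:2]=[N-:9]`, which bears N2, N6 and N9, and partner B is `[CH2:8]=[C:3](NC(C)=O)C(=O)OC`, which bears C3 and C8. In partner A, N6 carries the methyl group, N9 is the bare terminal nitrogen and N2 stands between them. In partner B, C8 is the methylene end of the double bond, and C3 carries the ester group and the acetamido group. N6-C8 and N9-C3 form, and they close a ring of five atoms: C3, N9, N2, N6 and C8. As drawn, C8-C3 and N6-N2 each drop to a single bond.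

The forecaster reasoned that the ester group would lower the empty orbital of the alkene and would concentrate its largest lobe on C8. It reasoned that the filled orbital of the azide would be largest on N6 and would reach toward C8. The forecaster judged that the bond at C3 would form from the weaker orbital pairing, so N9-C3 should be clearly longer than N6-C8 at the transition state. The forecaster argued that the acetamido group would partly offset the activation by the ester group. It expected the azide to bend at N2 on the way to the transition state, and that bending should weigh on the barrier. The forecaster pictured both new bonds still beyond bonding distance, with the azide beginning to bend and the alkene beginning to pyramidalize. It concluded that the transition state would be central. It guessed a figure for the barrier and a length for each new bond.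

Now the calculation, beginning with the geometry. The saddle point of this path carries a single imaginary frequency of 456i cm-1. Along the path the bonds change in one stage. The optimised structure has N6-C8 measuring 1.98 Å at the transition state. The forecast of 2.10 Å for N6-C8 came out 0.12 Å too long, which counts as a hit. The other new bond appears with N9-C3 measuring 2.34 Å, and the forecast of 2.35 Å for N9-C3 came out 0.01 Å too long, which counts as a hit. The ring of the product has N6-C8 measuring 1.46 Å at the product end of the path and N9-C3 measuring 1.52 Å.

Next comes the height of the climb. Energies are given in electronic energy at ωB97M-V/def2-TZVP//B3LYP-D3(BJ)/def2-SVP in the gas phase, unless something else is named, and a barrier is counted from the separated molecules. Over this saddle point the calculation gives a barrier in electronic energy above the separated molecules at ωB97M-V/def2-TZVP//B3LYP-D3(BJ)/def2-SVP in the gas phase that comes to 15.0 kcal/mol. The blind forecast of 21.0 kcal/mol for the barrier in electronic energy above the separated molecules at ωB97M-V/def2-TZVP//B3LYP-D3(BJ)/def2-SVP in the gas phase came out 6.0 kcal/mol too high. The product `COC(=O)[C@]1(NC(C)=O)CN(C)N=N1` comes with a reaction energy of -28.5 kcal/mol in electronic energy between the separate, relaxed molecules of the two sides at ωB97M-V/def2-TZVP//B3LYP-D3(BJ)/def2-SVP in the gas phase.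

How far have the bonds come at the saddle point? Charges are IAO charges and bond orders are Wiberg bond orders in the IAO basis, at B3LYP-D3(BJ)/def2-SVP. The two new bonds show a bond order of 0.43 for N6-C8 at the transition state and a bond order of 0.25 for N9-C3. The bonds of the two partners stand at a bond order of 1.41 for N6-N2, a bond order of 2.14 for N2-N9 and a bond order of 1.42 for C8-C3. Between the partners, partner A has given up 0.05 e of charge at the transition state, and partner B has taken up 0.05 e of charge at the transition state. N6-C8 makes up 67% of the stretching of the two forming bonds in the imaginary mode, and N9-C3 makes up 33% of the stretching of the two forming bonds in the imaginary mode. N6-C8 has covered 44% of the way to its product bond order at the transition state, and N9-C3 has covered 26% of the way to its product bond order. The two forming bonds have made 35% of their change in bond order on average. The blind forecast that the transition state would be central does not hold: this is an early transition state.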